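Two bonds change in `C[S:9]C.[CH3:2][Br:6]>>C[S+:9](C)[CH3:2].[Br-:6]`: S9-C2 forms and C2-Br6 breaks. The sulfur S9 of `C[S:9]C` carries two methyl groups and no formal charge as drawn, and C2 is the methyl carbon of `[CH3:2][Br:6]`. On the product side S9 bears three methyl groups and a formal positive charge, and Br6 stands alone as the bromide anion `[Br-]`. The step drawn here, read from left to right, is a bimolecular alkylation of a sulfide by an alkyl halide to a sulfonium salt.

How high is the barrier of this step? Which number deserves that name, and what becomes of it as the kind of energy changes? And where does the path end, measured against where it began?

An energy needs a convention before it can be read. Here what follows is electronic energy at ωB97M-V/def2-TZVP on geometries from B3LYP-D3(BJ)/ma-def2-SVP (with p functions on hydrogen) in a conductor-like polarizable continuum model of acetonitrile wherever nothing else is named, with each barrier counted from the separated molecules; the geometries were optimised in that medium too. On that footing the calculation finds a 16.1 kcal/mol barrier in electronic energy above the separated molecules at ωB97M-V/def2-TZVP//B3LYP-D3(BJ)/ma-def2-SVP (with p functions on hydrogen) in a conductor-like polarizable continuum model of acetonitrile.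

Does the zero-point energy alter that figure? This saddle point has a 16.6 kcal/mol barrier in electronic energy with zero-point energy above the separated molecules at ωB97M-V/def2-TZVP//B3LYP-D3(BJ)/ma-def2-SVP (with p functions on hydrogen) in a conductor-like polarizable continuum model of acetonitrile.

What does enthalpy make of it? For the same saddle point the step shows a 16.6 kcal/mol barrier in enthalpy above the separated molecules at ωB97M-V/def2-TZVP//B3LYP-D3(BJ)/ma-def2-SVP (with p functions on hydrogen) in a conductor-like polarizable continuum model of acetonitrile.

Free energy comes next, in its harmonic form. The computed step now carries a 25.7 kcal/mol barrier in free energy (harmonic, 1 atm) above the separated molecules at ωB97M-V/def2-TZVP//B3LYP-D3(BJ)/ma-def2-SVP (with p functions on hydrogen) in a conductor-like polarizable continuum model of acetonitrile. Going from electronic energy to free energy (harmonic, 1 atm) at B3LYP-D3(BJ)/ma-def2-SVP (with p functions on hydrogen) in a conductor-like polarizable continuum model of acetonitrile raises the barrier, counted from the separated molecules, by 9.6 kcal/mol.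

The soft vibrations can be handled in another way. The treatment of low modes after Grimme gives each vibration an entropy between that of a harmonic oscillator and that of a free rotor, closer to the rotor the softer the vibration, while zero-point energy and enthalpy stay harmonic. Applied to this saddle point, that treatment yields a 26.2 kcal/mol barrier in free energy (low modes after Grimme, 1 atm) above the separated molecules at ωB97M-V/def2-TZVP//B3LYP-D3(BJ)/ma-def2-SVP (with p functions on hydrogen) in a conductor-like polarizable continuum model of acetonitrile.

One choice remains, the standard state. With the molar standard state, the harmonic treatment gives a 23.8 kcal/mol barrier in free energy (harmonic, 1 M) above the separated molecules at ωB97M-V/def2-TZVP//B3LYP-D3(BJ)/ma-def2-SVP (with p functions on hydrogen) in a conductor-like polarizable continuum model of acetonitrile. With that standard state and the low modes after Grimme, the step has a 24.3 kcal/mol barrier in free energy (low modes after Grimme, 1 M) above the separated molecules at ωB97M-V/def2-TZVP//B3LYP-D3(BJ)/ma-def2-SVP (with p functions on hydrogen) in a conductor-like polarizable continuum model of acetonitrile.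

Where does the step lead? The path has a reaction energy in electronic energy between the minima at the two ends of the path at B3LYP-D3(BJ)/ma-def2-SVP (with p functions on hydrogen) in a conductor-like polarizable continuum model of acetonitrile that comes to -10.8 kcal/mol. The same path shows a reaction energy in electronic energy between the minima at the two ends of the path at ωB97M-V/def2-TZVP//B3LYP-D3(BJ)/ma-def2-SVP (with p functions on hydrogen) in a conductor-like polarizable continuum model of acetonitrile that comes to -11.0 kcal/mol.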